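The 2-furyl member is drawn as `C[S@@:1](=[O:4])[C:5]1(c2ccco2)CCC[CH2:6]1>>C[S:1][OH:4].c1coc([C:5]2=[CH:6]CCC2)c1`, and the cyano member as `C[S@:1](=[O:4])[C:5]1(C#N)CCC[CH2:6]1>>C[S:1][OH:4].N#C[C:5]1=[CH:6]CCC1`. The two reactions drawn here belong to one class: read from left to right, each is a sulfoxide syn elimination.

Both reactions share a cyclopentane ring that carries a methyl sulfoxide unit. In each reactant the sulfur S1 bears a methyl group and the oxygen O4, and S1 is bonded to the ring carbon C5. The neighbouring ring carbon C6 bears the hydrogen H6. The remaining three ring carbons are methylene groups, and no drawn bond change touches them. In both reactions the H6-O4 bond forms, the H6-C6 bond breaks and the C5-S1 bond breaks, while C6-C5 rises to a double bond and S1-O4 drops to a single bond. The one group that is changed stands on C5, so it is bonded directly to an atom that loses its bond to sulfur. In the 2-furyl member this group is a furan ring, joined through the carbon next to its oxygen; in the cyano member it is a cyano group, joined through its carbon. Each reaction gives two products. One, common to both, is methanesulfenic acid, in which S1 carries the methyl group and O4, and O4 carries the former H6. The other is a cyclopentene that keeps the changed group on C5.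

Either member's barrier starts from the reactant at its lowest located minimum; a gap is called only where it is larger than 1.0 kcal/mol; each structure is the one optimised at B3LYP-D3(BJ)/def2-SVP, whatever the level of its energy; electronic energy and the gas phase apply to every barrier here. The 2-furyl member's barrier stands at 28.5 kcal/mol and the cyano member's at 29.5 kcal/mol at M06-2X/def2-TZVP: 1.0 kcal/mol apart, and so too close to call. The 2-furyl member comes to a barrier of 30.4 kcal/mol at ωB97M-V/def2-TZVP, the cyano member to one of 31.5 kcal/mol; between the two lies a gap of 1.1 kcal/mol, the 2-furyl member being the lower. Between M06-2X/def2-TZVP and ωB97M-V/def2-TZVP the two barriers move by +1.9 kcal/mol (the 2-furyl member) and +2.0 kcal/mol (the cyano member); the gap, the cyano member's barrier less the 2-furyl member's, goes from +1.0 kcal/mol to +1.1 kcal/mol: a move of 0.1 kcal/mol. For the 71 pairs counted in this class, which 85 reactions make up, a barrier's move has a median size of 1.5 kcal/mol, a gap's move one of 0.2 kcal/mol, and eight of ten gaps move by no more than 0.4 kcal/mol; where the gap is called at M06-2X/def2-TZVP, in 45 pairs, the order holds at ωB97M-V/def2-TZVP in 43, turns in none and is too close to call in 2; this pair is one of those counted. When a further pair of the class is taken up, the gap at ωB97M-V/def2-TZVP is estimated as the gap at M06-2X/def2-TZVP, plus or minus 0.4 kcal/mol in eight cases of ten; a single barrier is another matter: its median move, 1.5 kcal/mol, is at least twice the gap's, 0.2 kcal/mol; what is counted is what the change of level does to a pair's gap, not the error of either level. This pair's gap moves by 0.1 kcal/mol, within the allowance of 0.4 kcal/mol; and an order that cannot be called at M06-2X/def2-TZVP is called at ωB97M-V/def2-TZVP: the lower barrier is the 2-furyl member's.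

How often such an estimate holds was counted on some computed cases of the class; for further cases it may hold less often.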